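Look first at what sits on the atoms that will react. In `[CH2:9]=[N+:6](C)[N-:4]C(=O)OC`, N4 carries the methoxycarbonyl group and a formal negative charge. Its neighbour N6 carries a methyl group and a formal positive charge, and N6 is double-bonded to C9, a methylene end. In `[CH:1]#[C:3]c1ccco1`, C3 of the triple bond carries the furan ring, attached through the ring carbon next to the oxygen, and C1 carries one hydrogen. Here is the step as drawn: `COC(=O)[N-:4][N+:6](C)=[CH2:9].c1coc([C:3]#[CH:1])c1>>COC(=O)[N:4]1[N:6](C)[CH2:9][CH:1]=[C:3]1c1ccco1`.

As drawn, from left to right, this step is a 1,3-dipolar cycloaddition of an azomethine imine to an alkyne.

What can you read off the drawing? Two bonds form, C9-C1 and N4-C3. The double bond C9-N6 drops to a single bond, and C1-C3 goes from a triple bond to a double bond. So the methylene end C9 meets C1, the carbon with the hydrogen, and N4 meets C3, the carbon with the furan ring. The methoxycarbonyl group stays on N4, the methyl group stays on N6, and the furan ring stays on C3. The formal charges on N4 and N6 are gone from the drawn product. Count around the new ring and you reach five atoms.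

You need two conventions for what comes next. The level is B3LYP-D3(BJ)/def2-SVP in the gas phase, the energies are given in electronic energy and a barrier is counted from the complex of the two partners, unless something else is named. Also, bond orders are Wiberg bond orders in the IAO basis.

Now follow the path. Where does the transition state lie? The transition state lies at 26% of the stretch of the path in which the bonds change. Keep your eye on C9-C1 and N4-C3 there. Once 26% of the stretch of the path in which the bonds change lies behind, the electronic energy at B3LYP-D3(BJ)/def2-SVP in the gas phase has come to 8.7 kcal/mol above the complex of the two partners; C9-C1 measures 2.19 Å (bond order 0.33), N4-C3 measures 2.52 Å (0.15).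

How high is the barrier? The calculation gives a barrier of 8.7 kcal/mol at B3LYP-D3(BJ)/def2-SVP in the gas phase, in electronic energy, above the complex of the two partners. Beside it stands a barrier of 12.1 kcal/mol at ωB97M-V/def2-TZVP//B3LYP-D3(BJ)/def2-SVP in the gas phase, in electronic energy, above the complex of the two partners.

Which of the two new bonds has come further at that saddle point? C9-C1 is further along than N4-C3 at the transition state. And how far have the two come on average? At the transition state the two forming bonds stand, on average, at 23% of their change in bond order; under 40% counts as early and over 60% as late, so it is early; the per cent of the stretch measures something else, the place on the way.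

Do C9-C1 and N4-C3 change together along the path, or one after the other? Along the path N4-C3 lags behind C9-C1. Where does each reach the midpoint of its change? C9-C1 is half changed at 36% of the stretch of the path in which the bonds change, and N4-C3 is half changed at 69% of that stretch. Along the path the bonds change in one stage.

Turn once more to C9-C1 and N4-C3, this time at the far side of the stretch. Once 98% of the stretch of the path in which the bonds change lies behind, the electronic energy at B3LYP-D3(BJ)/def2-SVP in the gas phase has come to 41.0 kcal/mol below the complex of the two partners; C9-C1 measures 1.53 Å (bond order 1.00), N4-C3 measures 1.55 Å (0.94).

The point at 98% of that stretch is not the path's end: its energy stands 15.7 kcal/mol above the minimum at the product end of the path. The step as a whole comes out with a reaction energy of -56.7 kcal/mol at B3LYP-D3(BJ)/def2-SVP in the gas phase, in electronic energy, between the minima at the two ends of the path.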